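What happens to the bonds in `N#C[C:9]1=[C:11](C#N)[C@H:6]2[CH2:10][CH2:3][C@@H:1]1[CH:5]=[C:7]2C(F)(F)F>>N#C[c:9]1[c:11](C#N)[cH:6][c:7](C(F)(F)F)[cH:5][cH:1]1.[CH2:10]=[CH2:3]`, and how much does the barrier of this step depend on the kind of calculation?

Start with the groups around the atoms whose bonds break, which are C1, C3, C6 and C10. C1 and C6 each bear one hydrogen, and C3 and C10 are methylene carbons with two hydrogens apiece. Next to C6 stands C7, which carries the trifluoromethyl group, and next to C1 stands C5, which carries a hydrogen. C11, the other neighbour of C6, and C9, the other neighbour of C1, each carry a cyano group.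

The step drawn here, read from left to right, is a retro-Diels-Alder loss of an alkene from a bicyclooctadiene to an arene.

In the reactant, C1 and C6 are the two bridgeheads, and three bridges join them: C9 and C11 with their double bond, C5 and C7 with theirs, and the saturated pair C3 and C10. C1 is bonded to C3, C5 and C9, and C6 is bonded to C10, C7 and C11. Two bonds break, C6-C10 and C1-C3. The saturated bridge leaves as ethene, `[CH2:10]=[CH2:3]`, and C3-C10 rises to a double bond. What stays behind is `N#C[c:9]1[cH:1][cH:5][c:7](C(F)(F)F)[cH:6][c:11]1C#N`, and what is new in it is a benzene ring of six carbons, made up of the two unsaturated bridges and the two bridgeheads. C1 and C6, stereocentres as drawn in the reactant, are now ring carbons of the arene, each bearing one hydrogen.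

Electronic energies in the gas phase, barriers from the reactant at its lowest located minimum; both levels on geometries from B3LYP-D3(BJ)/def2-SVP. -2.4 kcal/mol: by so much this step's barrier moves from B3LYP-D3(BJ)/def2-SVP, 30.9 kcal/mol, to B3LYP-D3(BJ)/def2-TZVP, 28.5 kcal/mol. Eight of ten of the 124 steps of its class computed alike show a move between -2.8 kcal/mol and -2.2 kcal/mol, with a median of -2.5 kcal/mol: this step lies inside that span. The barrier at B3LYP-D3(BJ)/def2-SVP with the class's median added came within 0.3 kcal/mol of the barrier at B3LYP-D3(BJ)/def2-TZVP in eight of ten or more of these steps: allow for as much on a next step of the class. If nothing is added, this step's barrier at B3LYP-D3(BJ)/def2-SVP is 2.4 kcal/mol off the one at B3LYP-D3(BJ)/def2-TZVP; once the median is added the distance is 0.1 kcal/mol (the sum: 28.4 kcal/mol): within the allowance. This step is one of the 124 steps counted. B3LYP-D3(BJ)/def2-TZVP puts this step's barrier too low: on the same geometries ωB97M-V/def2-TZVP gives 37.2 kcal/mol.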